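Notes to self on this step. The forecaster could see the drawn structures and the bonds that change, and it could see no number of the calculation.

The step as drawn: `c1cnc[c:8]([C:1](=[O:4])[N-:2][Cl:7])c1>>c1cnc[c:8]([N:2]=[C:1]=[O:4])c1.[Cl-:7]`. As drawn, from left to right, this step is a Hofmann rearrangement of an N-haloamide anion to an isocyanate and a halide ion.

Reading the left side: C1 carries O4 and N2 and is joined to C8 of a six-membered ring that holds one ring nitrogen. N2 bears the formal negative charge and also Cl7. On the right side N2 sits on C8, C1 stands between N2 and O4, and chloride is free. So C8-N2 forms, C8-C1 and N2-Cl7 break, and C1-N2 rises to a double bond.

The forecaster reasoned that the ring would migrate from C1 to N2 while chloride departed. The forecaster pictured a bridge in which C8 would be partly bound to C1 and N2 at once. The forecaster expected the ring's pi electrons to donate into the electron-poor nitrogen that would develop. The forecaster thought the ring nitrogen would slow the migration somewhat through induction, but it judged that this would not shut the migration down. The forecaster argued that the carbonyl oxygen would accept charge and that the polar medium would stabilise the departing chloride. The forecaster judged that the barrier would be higher than for an electron-rich aryl group. The forecaster expected the bridge to be roughly symmetric, with C8-C1 and C8-N2 both stretched. It reasoned that the bond being broken and the bond being formed would be equally developed, and that the transition state would sit central.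

Now the calculation: energies are given in enthalpy at ωB97M-V/def2-TZVP//B3LYP-D3(BJ)/ma-def2-SVP (with p functions on hydrogen) in a conductor-like polarizable continuum model of water, unless something else is named, and a barrier is counted from the minimum at the reactant end of the path; the geometries were optimised in that medium too.

How much does the medium shift the climb? Going from the gas phase to a conductor-like polarizable continuum model of water at B3LYP-D3(BJ)/ma-def2-SVP (with p functions on hydrogen), both on the geometries optimised in a conductor-like polarizable continuum model of water, in electronic energy, lowers the barrier, counted from the reactant at its lowest located minimum, by 7.4 kcal/mol. The comparison also runs for a second medium: going from the gas phase to a conductor-like polarizable continuum model of dichloromethane at B3LYP-D3(BJ)/ma-def2-SVP (with p functions on hydrogen), both on the geometries optimised in a conductor-like polarizable continuum model of water, in electronic energy, lowers the barrier, counted from the reactant at its lowest located minimum, by 6.3 kcal/mol. And for a third: going from the gas phase to a conductor-like polarizable continuum model of acetonitrile at B3LYP-D3(BJ)/ma-def2-SVP (with p functions on hydrogen), both on the geometries optimised in a conductor-like polarizable continuum model of water, in electronic energy, lowers the barrier, counted from the reactant at its lowest located minimum, by 7.2 kcal/mol.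

Then the height of the climb across the functionals. Keeping the structures of the saddle point and of the minima on both sides as B3LYP-D3(BJ)/ma-def2-SVP (with p functions on hydrogen) gave them, the barrier in enthalpy above the minimum at the reactant end of the path in a conductor-like polarizable continuum model of water is 14.6 kcal/mol at B3LYP-D3(BJ)/ma-def2-SVP (with p functions on hydrogen), 16.5 kcal/mol at B3LYP-D3(BJ)/def2-TZVP, 19.7 kcal/mol at PBE0-D3(BJ)/def2-TZVP, 20.6 kcal/mol at ωB97X-D/def2-TZVP and 22.0 kcal/mol at ωB97M-V/def2-TZVP. The blind forecast of 23.0 kcal/mol for the barrier in enthalpy above the minimum at the reactant end of the path at ωB97M-V/def2-TZVP//B3LYP-D3(BJ)/ma-def2-SVP (with p functions on hydrogen) in a conductor-like polarizable continuum model of water was 1.0 kcal/mol too high, which counts as a hit. The step as a whole comes with a -36.2 kcal/mol reaction energy in enthalpy between the minima at the two ends of the path at ωB97M-V/def2-TZVP//B3LYP-D3(BJ)/ma-def2-SVP (with p functions on hydrogen) in a conductor-like polarizable continuum model of water.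

Next the geometry. The new bond settles at a C8-N2 distance of 1.39 Å at the product end of the path. On the way there the structure has a C8-N2 distance of 1.93 Å at the transition state. The forecast of 1.95 Å for C8-N2 was 0.02 Å too long, which counts as a hit.

The link between the ring and C1 starts with a C8-C1 distance of 1.52 Å at the reactant end of the path and stands with a C8-C1 distance of 1.61 Å at the transition state. The forecast of 1.88 Å for C8-C1 was 0.27 Å too long.

On the chlorine side the path runs from an N2-Cl7 distance of 1.79 Å at the reactant end of the path to an N2-Cl7 distance of 2.43 Å at the transition state.

For bond orders and charges, one convention: the bond orders are of Wiberg's kind, in the IAO basis and the charges are IAO charges, at B3LYP-D3(BJ)/ma-def2-SVP (with p functions on hydrogen). The structure at the top of the climb carries a bond order of 0.34 for C8-N2 at the transition state, a bond order of 0.67 for C8-C1 and a bond order of 0.32 for N2-Cl7. Around C1 the same structure shows a bond order of 1.64 for C1-N2 and a bond order of 1.59 for O4-C1.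

On the atoms, the chlorine carries a charge of -0.10 e on Cl7 at the reactant end of the path against a charge of -0.71 e on Cl7 at the transition state. The nitrogen N2 carries a charge of -0.54 e on N2 at the reactant end of the path against a charge of -0.33 e on N2 at the transition state. At the ring, C8 has a charge of -0.06 e on C8 at the reactant end of the path against a charge of 0.00 e on C8 at the transition state.

How far has each bond come? For the two bonds at C8, C8-N2 has made 32% of its change in bond order, and C8-C1 has made 31% of its change in bond order. Now the chlorine side: N2-Cl7 has made 66% of its change in bond order. Over the set of three, on average the three forming and breaking bonds stand at 43% of their change in bond order. The blind forecast that the transition state would be central holds: the saddle point is central.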